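This case begins at the reactant end of the path, with the two molecules as drawn: `[H]/[N:3]=[CH:6]/C(C)(C)C.C=[CH2:5]>>C=[CH:5][CH:6](C(C)(C)C)[NH2:3]`. One of them, `[H]/[N:3]=[CH:6]/C(C)(C)C`, holds a carbon-nitrogen double bond, C6-N3: C6 carries a tert-butyl group and one hydrogen, and N3 carries one hydrogen. The other, `C=[CH2:5]`, is ethylene; C5 is one of its two carbons, and H5 is one of the two hydrogens on C5.

Comparing the two sides of the drawing gives the bookkeeping for the step. In `C=[CH:5][CH:6]([NH2:3])C(C)(C)C`, C5 is bonded to C6, so the new bond C6-C5 forms. H5 has moved from carbon to nitrogen: H5-C5 breaks and H5-N3 forms. C6-N3 drops to a single bond, and N3 ends as an amino group carrying two hydrogens. The double bond of ethylene stands on in the drawing, so C6 ends up carrying a vinyl group as well as the tert-butyl group. Two bonds form, one breaks, and one changes its order. All of this involves C6, C5, H5 and N3, and at the transition state these reacting atoms form a ring of four atoms.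

Energies and bond orders now enter the account. The level is B3LYP-D3(BJ)/def2-SVP in the gas phase and the energies are given in electronic energy, unless something else is named; a barrier is counted from the complex of the two partners. Alongside that, by bond order is meant the Wiberg bond order in the IAO basis, by charge the IAO charge.

Along the path the atoms to watch are C6, C5, N3 and H5. 25% into the stretch of the path in which the bonds change, the electronic energy at B3LYP-D3(BJ)/def2-SVP in the gas phase stands at 56.2 kcal/mol above the complex of the two partners; C6-C5 is 2.21 Å long (bond order 0.07), H5-N3 is 1.78 Å long (0.01), H5-C5 is 1.05 Å long (0.77).

How high is the barrier across this ring of four atoms? The calculation gives a barrier in electronic energy above the complex of the two partners at B3LYP-D3(BJ)/def2-SVP in the gas phase that comes to 85.5 kcal/mol. Beside it stands a barrier in electronic energy above the complex of the two partners at ωB97M-V/def2-TZVP//B3LYP-D3(BJ)/def2-SVP in the gas phase that comes to 86.9 kcal/mol.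

Where does the transition state lie? The transition state comes at 54% of the stretch of the path in which the bonds change. What lengths and bond orders do C6-C5, H5-N3 and H5-C5 have at that point? 54% into the stretch of the path in which the bonds change, the electronic energy at B3LYP-D3(BJ)/def2-SVP in the gas phase stands at 85.5 kcal/mol above the complex of the two partners; C6-C5 is 2.08 Å long (bond order 0.36), H5-N3 is 1.39 Å long (0.27), H5-C5 is 1.42 Å long (0.27). How far have the forming and breaking bonds come there? The three forming and breaking bonds have made 46% of their change in bond order at the transition state, on average: by that measure (under 40% early, over 60% late) it is central; where it lies on the way, in per cent of the stretch, is another measure. The path has a single stage.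

Beyond the transition state, the atom to follow is H5, between N3 and C5. 73% into the stretch of the path in which the bonds change, the electronic energy at B3LYP-D3(BJ)/def2-SVP in the gas phase stands at 57.9 kcal/mol above the complex of the two partners; C6-C5 is 2.05 Å long (bond order 0.76), H5-N3 is 1.08 Å long (0.76), H5-C5 is 1.82 Å long (0.03). The point at 73% of that stretch is not the path's end: its energy stands 74.0 kcal/mol above the minimum at the product end of the path. The step comes with a -16.1 kcal/mol reaction energy in electronic energy between the minima at the two ends of the path at B3LYP-D3(BJ)/def2-SVP in the gas phase.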